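Start with the drawing: `CC(C)(C)/[CH:8]=[N+:6](/C)[O-:2].CO[C:5]#[CH:3]>>CO[C:5]1=[CH:3][O:2][N:6](C)[C@H:8]1C(C)(C)C`. C8 carries a tert-butyl group and one hydrogen. It is double-bonded to N6, which bears a methyl group and the oxygen O2. In the other partner, C5 carries the methoxy group, while C3 is the open end of the triple bond and holds only a hydrogen. Two bonds form, C8-C5 and O2-C3, and C8-N6 drops to a single bond. The product draws C5-C3 as a double bond. The product is a five-membered ring.

The step drawn here, read from left to right, is a 1,3-dipolar cycloaddition of a nitrone to an alkyne.

The forecaster reasoned that the methoxy group on C5 pushes density onto C3. It reasoned that this makes C3 the nucleophilic end of the alkyne and C5 the electrophilic end. The forecaster judged O2 the nucleophilic end of the nitrone and C8 its electrophilic end. The forecaster concluded that joining O2 to C3 and C8 to C5 pairs nucleophile with nucleophile and electrophile with electrophile. The tert-butyl group on C8 and the methoxy group on C5 were expected to be pressed together at the forming bond. The linear triple bond should also have to bend. So the forecaster expected a barrier above that of the matched orientation.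

For the overall energy, the forecaster reasoned that two new sigma bonds replace one pi bond of the alkyne and the weak pi system of the nitrone. It expected the enol ether unit of the product to be stable. It thought the five-membered ring and the substituted carbon C8 would give back part of that gain. It expected the step to run downhill all the same.

Now the calculation. Here the level is ωB97M-V/def2-TZVP//B3LYP-D3(BJ)/def2-SVP in the gas phase, energies are told in electronic energy and a barrier is measured from the separated molecules, save where something else is named. The climb comes out as a barrier of 17.0 kcal/mol at ωB97M-V/def2-TZVP//B3LYP-D3(BJ)/def2-SVP in the gas phase, in electronic energy, above the separated molecules. The blind forecast of 20.0 kcal/mol for the barrier in electronic energy above the separated molecules at ωB97M-V/def2-TZVP//B3LYP-D3(BJ)/def2-SVP in the gas phase proved 3.0 kcal/mol too high.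

How much does the number depend on the method? One set of structures, the saddle point and the minima on both sides as optimised at B3LYP-D3(BJ)/def2-SVP, gives a barrier in electronic energy above the separated molecules in the gas phase of 11.8 kcal/mol at B3LYP-D3(BJ)/def2-SVP, 16.7 kcal/mol at M06-2X/6-311+G(d,p), 15.6 kcal/mol at PBE0-D3(BJ)/def2-TZVP and 17.0 kcal/mol at ωB97M-V/def2-TZVP. Taking the first of the single-point methods, from B3LYP-D3(BJ)/def2-SVP to M06-2X/6-311+G(d,p)//B3LYP-D3(BJ)/def2-SVP the barrier, counted from the separated molecules, rises by 4.9 kcal/mol; both barriers are in electronic energy in the gas phase. Likewise, from B3LYP-D3(BJ)/def2-SVP to PBE0-D3(BJ)/def2-TZVP//B3LYP-D3(BJ)/def2-SVP the barrier, counted from the separated molecules, rises by 3.8 kcal/mol; both barriers are in electronic energy in the gas phase.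

Last come the continuum solvent models. At B3LYP-D3(BJ)/def2-SVP, in electronic energy, a conductor-like polarizable continuum model of acetonitrile in place of the gas phase raises the barrier, counted from the separated molecules, by 4.1 kcal/mol. Changing the model gives a second figure: at B3LYP-D3(BJ)/def2-SVP, in electronic energy, the SMD (solvation model based on density) continuum model of acetonitrile in place of the gas phase raises the barrier, counted from the separated molecules, by 3.2 kcal/mol. The other solvent comes next. At B3LYP-D3(BJ)/def2-SVP, in electronic energy, a conductor-like polarizable continuum model of toluene in place of the gas phase raises the barrier, counted from the separated molecules, by 2.2 kcal/mol. Its second model completes the set: at B3LYP-D3(BJ)/def2-SVP, in electronic energy, the SMD (solvation model based on density) continuum model of toluene in place of the gas phase raises the barrier, counted from the separated molecules, by 1.6 kcal/mol.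

Where does the step lead? The step ends with a -55.5 kcal/mol reaction energy at ωB97M-V/def2-TZVP//B3LYP-D3(BJ)/def2-SVP in the gas phase, in electronic energy, between the separate, relaxed molecules of the two sides. The blind forecast of -42.0 kcal/mol for the reaction energy in electronic energy between the separate, relaxed molecules of the two sides at ωB97M-V/def2-TZVP//B3LYP-D3(BJ)/def2-SVP in the gas phase proved 13.5 kcal/mol too high. The path itself shows a -51.3 kcal/mol reaction energy at ωB97M-V/def2-TZVP//B3LYP-D3(BJ)/def2-SVP in the gas phase, in electronic energy, between the minima at the two ends of the path. The geometry method gives a -49.2 kcal/mol reaction energy at B3LYP-D3(BJ)/def2-SVP in the gas phase, in electronic energy, between the minima at the two ends of the path.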